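Which bonds have to be made and broken in `C[C:8](=O)[CH:2](C)O[C:9](O)=[O:1]>>C[C:8](=O)[O:1][C:9]1(O)O[CH:2]1C`, and what barrier does the calculation give for this step among steps of its kind?

Sorted by what happens to the bonds, this step stands with steps that start from one molecule, from two public data sets, recomputed alike, in which likewise a carbon-carbon bond forms, a carbon-oxygen bond forms, a carbon-carbon bond breaks and a carbon-oxygen double bond becomes a single bond. For the class it counts which bonds change and which of them share an atom, nothing else in the molecule; no member has more than 10 non-hydrogen atoms.

Two bonds have to be made, C2-C9 and C8-O1, and one has to be broken, C2-C8; C9-O1 drops to a single bond. The reactant is a monoester of carbonic acid: its ester oxygen joins C9 to C2, and C9 also bears a hydroxyl group and the doubly bonded O1. C2 is a secondary carbon carrying a hydrogen, a methyl group and that ester oxygen, and its fourth bond goes to C8. C8 is a ketone carbonyl carbon, with its own doubly bonded oxygen and a methyl group. The product has two new features: an acetate ester, in which C8 is bound to O1, and a three-membered ring of C2, C9 and the oxygen that bridges them. C9 now bears O1, the hydroxyl group, the ring oxygen and C2, all by single bonds. C2 now bears C9, the ring oxygen, its methyl group and its hydrogen. At the saddle point the reacting atoms C2, C8, O1 and C9 form a ring of four atoms.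

Both barriers are electronic energies in the gas phase, counted from the minimum at the reactant end of the path, on geometries from B3LYP-D3(BJ)/def2-SVP. At B3LYP/def2-SVP this step's barrier is 83.0 kcal/mol, at B3LYP-D3(BJ)/def2-SVP 83.3 kcal/mol: a move by +0.3 kcal/mol. Eight of ten of the 119 steps of its class computed alike show a move between -1.0 kcal/mol and +0.4 kcal/mol, with a median of -0.1 kcal/mol: this step lies inside that span. A small median move, -0.1 kcal/mol: the allowance is what to mind; what carries over to a next step computed alike is the barrier at B3LYP/def2-SVP plus the class's median, with an allowance of 0.9 kcal/mol, as an estimate of the barrier at B3LYP-D3(BJ)/def2-SVP: in the class itself that held for eight of ten or more of the steps. Taken as it is, this step's barrier at B3LYP/def2-SVP misses the one at B3LYP-D3(BJ)/def2-SVP by 0.3 kcal/mol; the class's median added gives a sum of 82.9 kcal/mol, 0.4 kcal/mol away: within the allowance; for this one step adding the median widens the miss. This step is itself among the 119 steps counted.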